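Let us put both reactions on the board and read the drawings before anything else. On one side stands `O=[N+]([O-])c1ccc([C:3]#[N+:8][O-:2])cc1`, on the other `[CH:3]#[N+:8][O-:2]`, and each meets the same alkene, `[CH2:7]=[CH:5]COC`. Both are nitrile oxides, with the chain C3, N8, O2 running from carbon through nitrogen to oxygen. The one thing we have changed sits on C3, an atom that gains a bond: a 4-nitrophenyl ring in one member and a hydrogen in the other. The alkene has a methylene end, C7, and an internal carbon, C5, which carries the methoxymethyl group. In both members C3-C7 forms and O2-C5 forms, while C7-C5 drops to a single bond and C3-N8 to a double bond. The reacting atoms make a ring of five atoms at the transition state.

What would someone looking only at these structures say? The forecaster reasoned that the ring would conjugate with the dipole and that bending the dipole would give part of that conjugation away. The nitro group should make the dipole more electrophilic. The forecaster judged that this gain would stay limited with an allyl ether as partner. The small, unconjugated parent should pay less distortion. The forecaster concluded that lost conjugation and added distortion would outweigh the nitro group, so that the hydrogen member would have the lower barrier. The forecaster also guessed a size for that gap.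

What follows is electronic energy at ωB97M-V/def2-TZVP on geometries from B3LYP-D3(BJ)/def2-SVP in the gas phase wherever nothing else is named, with each barrier counted from the separated molecules. On the order of the two members, the blind forecast that the hydrogen member would have the lower barrier does not hold: the barrier in electronic energy above the separated molecules at ωB97M-V/def2-TZVP//B3LYP-D3(BJ)/def2-SVP in the gas phase for the hydrogen member, 14.0 kcal/mol, is higher than that for the 4-nitrophenyl member, 10.9 kcal/mol. The blind forecast of 2.5 kcal/mol for the gap by which the hydrogen member would lie below the other, both barriers taken in electronic energy above the separated molecules at ωB97M-V/def2-TZVP//B3LYP-D3(BJ)/def2-SVP in the gas phase, came out 5.6 kcal/mol too large. Setting the hydrogen member beside the 4-nitrophenyl member in the calculation, the barrier in electronic energy above the separated molecules at ωB97M-V/def2-TZVP//B3LYP-D3(BJ)/def2-SVP in the gas phase of the 4-nitrophenyl member lies 3.1 kcal/mol below that of the hydrogen member.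

Now we look at the two transition states. The bond to ask about is C3-C7, the new bond at the carbon that carries the changed group, and then O2-C5. Bond orders are Wiberg bond orders in the IAO basis, at B3LYP-D3(BJ)/def2-SVP. With both optimised structures on the board, the two members are about the same in the C3-C7 distance, the O2-C5 distance, the mean share of their change in bond order that the two forming bonds have made and the synchronicity, all at the transition state. As for the place on the path, the transition state is early in both members.

We follow the step to its end, where the ring has closed in `COC[C@@H]1CC(c2ccc([N+](=O)[O-])cc2)=NO1` and in `COC[C@@H]1CC=NO1`. For these two computed products, the reaction energy in electronic energy between the separate, relaxed molecules of the two sides at ωB97M-V/def2-TZVP//B3LYP-D3(BJ)/def2-SVP in the gas phase for the hydrogen member, -51.3 kcal/mol, is higher than that for the 4-nitrophenyl member, -54.3 kcal/mol. One more look at the two barriers, now from the level that gave the geometries: the barrier in electronic energy above the separated molecules at B3LYP-D3(BJ)/def2-SVP in the gas phase for the 4-nitrophenyl member, 6.0 kcal/mol, is lower than that for the hydrogen member, 9.6 kcal/mol.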